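At the reactant end of the path, before any bond has started to change, the two partners are separate molecules, and the whole step is drawn as `C=CC[N+:8](=[CH2:6])[O-:9].COC[CH:1]=[CH2:7]>>C=CC[N:8]1[CH2:6][CH2:7][C@H:1](COC)[O:9]1`. The step drawn here, read from left to right, is a 1,3-dipolar cycloaddition of a nitrone to an alkene. The nitrone is `C=CC[N+:8](=[CH2:6])[O-:9]`. Its three reacting atoms run from the methylene carbon C6 through the nitrogen N8 to the oxygen O9. C6 is double-bonded to N8 and bears two hydrogens and no other group. N8 carries the formal positive charge, and O9, singly bonded to N8, carries the formal negative charge. Besides C6 and O9, N8 bears an allyl group, joined through that group's methylene carbon. The carbon-carbon double bond at the outer end of the allyl group takes no part in the step and appears unchanged in the product. The alkene is `COC[CH:1]=[CH2:7]`. Its double bond joins the methylene end C7, which bears only hydrogens, to C1, which bears one hydrogen and a methoxymethyl group. The ether oxygen of that group stands one carbon away from C1 and is not a reacting atom.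

Two bonds form in this step. C6-C7 is a new bond between the two methylene carbons, and O9-C1 is a new bond between the nitrone oxygen and the alkene carbon that bears the methoxymethyl group. In the same step, C6-N8 drops to a single bond and C7-C1 drops to a single bond. N8-O9 is drawn as a single bond on both sides of the arrow. The product is `C=CC[N:8]1[CH2:6][CH2:7][C@H:1](COC)[O:9]1`, and it carries no formal charges. Its ring has five atoms, N8, C6, C7, C1 and O9, with the nitrogen and the oxygen as neighbours. C6 and C7 are now ring methylene groups. N8 still bears the allyl group. C1 still bears its hydrogen and the methoxymethyl group, and it is drawn as a stereocentre of one defined configuration. Between the two ends of the path lies the saddle point, where the reacting atoms form a ring of five atoms and the shape is exo. Energies are electronic, at B3LYP-D3(BJ)/def2-SVP in the gas phase, counted from the complex of the two partners; how far a bond has come means the share made of its change in Wiberg bond order between the path's two ends. This step's barrier is 11.0 kcal/mol and its reaction energy -26.5 kcal/mol. At the saddle point C6-C7 measures 2.16 Å (bond order 0.40) and O9-C1 measures 2.16 Å (bond order 0.32). At the saddle point the two forming bonds have come 37% of their way on the mean; its class, 415 steps computed alike, has a median of 39%, with eight of ten from 30% to 42%: this step lies inside that span. Halved at the median of their reaction energies, -20.9 kcal/mol, these steps show a median of 37% at the saddle points of the more downhill half and of 41% in the other half: in this class the bonds have come less far at the saddle points of the more downhill steps; this step is of the more downhill half. Three classes computed alike, in the order of their median reaction energies, each with that median and with the median of how far the bonds have come at its saddle points: an addition of a singlet carbene to an alkyne (a cyclopropene forms), 45 steps: -66.8 kcal/mol, 26%; this step's class, 415 steps: -20.9 kcal/mol, 39%; a [1,5]-sigmatropic hydrogen shift, 508 steps: -3.4 kcal/mol, 49%. Within 9 points of the median of this step's class: there lie eight of ten or more of its steps, and so much a next step of the class has to allow for; less far the more downhill that next step is.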